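`Cn1nc(C(C)(C)C)c[c:2]1[C:1](=[O:4])[NH:5][c:3]1cc2nc(-c3ccc(F)c(F)c3)cn2cn1`

Begin with the neighbours of the bond you care about. On one side stands a carbonyl carbon, C1, carrying O4 and bonded to C2, a carbon of a pyrazole ring; the ring nitrogen next to C2 bears a methyl group, and a tert-butyl group sits further round the ring. On the other side stands N5, carrying H5 and bonded to C3, a carbon of the pyrimidine half of a fused pair of rings, where an imidazole ring shares an edge and holds a difluorophenyl group at the far end. Here is the whole molecule: `Cn1nc(C(C)(C)C)c[c:2]1[C:1](=[O:4])[NH:5][c:3]1cc2nc(-c3ccc(F)c(F)c3)cn2cn1`.

The step is a turn around the bond from carbon to nitrogen of an N-aryl amide. You can follow the motion by watching O4 at one end of the axis and the pair H5 and C3 at the other. Both energies and geometries were computed with OrbMol v2, which is a neural network potential. The drawing leaves several things open, and you can take them as questions, one at a time.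

Which neighbour shares the side of O4? The side of O4 is held by C3 at the outset and by H5 at the finish. Where do the pair stand midway? At the top C3 and H5 straddle the carbonyl plane and lean toward O4. How far does the turn carry them? At the top the torsion O4-C1-N5-H5 comes to 72°; it is about 175° at the outset and about 15° at the finish. At the top the torsion angle O4-C1-N5-C3 comes to -64°; it is about 0° at the outset and about -155° at the finish. Does the axis bond answer the turn? C1-N5 is 1.37 Å at the outset, 1.44 Å at the top and 1.38 Å at the finish. Does the pyrazole end stay still? C2-C1 turns as well on the way. What about the other bonds at C1? At the top C1-C2 reads 1.46 Å; it is 1.48 Å at the outset and 1.48 Å at the finish. At the outset C1-O4 is 1.22 Å, at the top 1.21 Å, at the finish 1.22 Å. And the shape at N5? The angle sum at N5 moves from 360° through about 345° at the top to 359°.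

Now turn to the energies. The potential imitates ωB97M-V with def2-TZVPD. Read every figure below with that in mind. Counting starts at the first minimum, with gas-phase electronic energy, unless said otherwise. The climb costs you a 14.3 kcal/mol barrier in electronic energy, and the same climb carries a barrier of 13.9 kcal/mol in free energy at 298 K, low modes treated after Grimme. One initial conformer lies behind the barrier. What waits at the finish? The second minimum sits 5.5 kcal/mol above the first in electronic energy. In free energy at 298 K, the end minus the start is 5.2 kcal/mol. From there the second minimum faces a return barrier of 8.8 kcal/mol in electronic energy. Only one of the two paths over the top was calculated.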